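Let us start with what the drawing shows. On one side we have `C[CH:3]=[O:6]`: C3 carries a methyl group and a hydrogen and is doubly bonded to O6. On the other side we have `C[C:7](C)=[CH:8]N`: C7 carries two methyl groups, C8 carries a hydrogen and the amino group, and a double bond joins the two carbons. The product is `C[C@@H:3]1[O:6][C@H:8](N)[C:7]1(C)C`, an oxetane, a ring of four atoms as drawn. To get there, C7-C3 forms and C8-O6 forms. C7-C8 drops to a single bond, and C3-O6 drops to a single bond as well.

Before we look at any number, here is what a forecaster said who saw the structures alone. The forecaster reasoned that the nitrogen pushes electron density onto C7 and that C3 is the electrophilic end of the aldehyde. It expected the attack of C7 on C3 to come first, and it expected the oxygen to close onto C8 only once charge separation had been set up. The forecaster pictured a path through one saddle point that would nevertheless run in two stages. On the height, the forecaster reasoned that a good nucleophile and an open aldehyde carbon would keep the cost down, while ring closure and separated charge without a solvent would add to it. The saddle point should, in the forecaster's view, sit midway along the path.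

Now we walk the path from the reactant end. Two conventions go on the board. For the energies, what follows is electronic energy at B3LYP-D3(BJ)/def2-SVP in the gas phase wherever nothing else is named, with each barrier counted from the complex of the two partners. For the bonds, by bond order is meant the Wiberg bond order in the IAO basis, by charge the IAO charge.

Our opening stop is on the climb, and what we look at there is the pair of distances that have to close. 26% into the stretch of the path in which the bonds change, the electronic energy at B3LYP-D3(BJ)/def2-SVP in the gas phase stands at 25.1 kcal/mol above the complex of the two partners; C7-C3 is 2.09 Å long (bond order 0.26), C8-O6 is 2.53 Å long (0.05).

Where is the top? In the calculation the saddle point shows a barrier of 39.3 kcal/mol in electronic energy above the complex of the two partners at B3LYP-D3(BJ)/def2-SVP in the gas phase. On the same geometry, a second functional yields a barrier of 36.5 kcal/mol in electronic energy above the complex of the two partners at ωB97M-V/def2-TZVP//B3LYP-D3(BJ)/def2-SVP in the gas phase. Concerning that height, the blind forecast of 22.0 kcal/mol for the barrier in electronic energy above the complex of the two partners at B3LYP-D3(BJ)/def2-SVP in the gas phase was 17.3 kcal/mol too low. As for the place of the saddle point, the blind forecast that the transition state would be central holds: judged by how far the bond changes have come, the transition state is central.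

Which of the two new bonds moves when? The forecast that C7-C3 would change before C8-O6 along the path holds: along the path C7-C3 changes before C8-O6.

And how is the path divided? On its shape, the forecast that the path would run in two stages does not hold: the path has a single stage.

What remains is the product end, where we look at the same two distances and their bond orders once more in the closing ring. 99% into the stretch of the path in which the bonds change, the electronic energy at B3LYP-D3(BJ)/def2-SVP in the gas phase stands at 3.9 kcal/mol above the complex of the two partners; C7-C3 is 1.54 Å long (bond order 0.95), C8-O6 is 1.60 Å long (0.80).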